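In `[N-:8]=[N+:6]=[O:2].CC(=O)OC[CH:1]=[C:7](C)C>>CC(=O)OC[C@H:1]1[N:8]=[N:6][O:2][C:7]1(C)C`, O2-C7 and N8-C1 have to form while O2-N6 and C7-C1 drop to single bonds: how high is the barrier of this step?

As drawn, from left to right, this step is a 1,3-dipolar cycloaddition of nitrous oxide to an alkene.

The nitrous oxide, `[N-:8]=[N+:6]=[O:2]`, is a chain of three atoms. N8 stands at one end with a formal negative charge, N6 stands in the centre with a formal positive charge, and O2 stands at the other end. As drawn, N6 carries a double bond to each of its two neighbours.

The alkene, `CC(=O)OC[CH:1]=[C:7](C)C`, is an acetate ester. Its double bond lies between C1 and C7. C1 bears one hydrogen and a methylene group, and that methylene group carries the single-bonded oxygen of the acetate. C7 bears two methyl groups and no hydrogen. The two ends of the alkene therefore differ as drawn, and the labels say which end meets which end of the chain.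

O2-C7 forms between the oxygen end of the chain and the carbon with the two methyl groups. N8-C1 forms between the nitrogen end of the chain and the carbon with the hydrogen and the side chain. O2-N6 drops to a single bond, and C7-C1 drops to a single bond. No bond of the acetate group changes. At the saddle point, the reacting atoms O2, N6, N8, C1 and C7 form a ring of five atoms.

New in the product, `CC(=O)OC[C@H:1]1[N:8]=[N:6][O:2][C:7]1(C)C`, is a five-membered ring with a nitrogen-nitrogen double bond and a ring oxygen, and its drawn structure carries no formal charges. C1 now bears N8, its hydrogen and the side chain, and it is drawn as a stereocentre. C7 now bears O2 and its two methyl groups.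

Counted from the separated molecules; in this class two molecules meet at the saddle point; all at B3LYP-D3(BJ)/def2-SVP in the gas phase, the geometries and harmonic frequencies too. Added here is the change in zero-point energy, the energy that a molecule's vibrations keep even at absolute zero. In electronic energy 23.4 kcal/mol, with zero-point energy 24.1 kcal/mol: this reaction's correction comes to +0.7 kcal/mol. Over 76 counted reactions of the class: a median of +0.8 kcal/mol, +0.5 kcal/mol to +1.1 kcal/mol for four in five. For a further reaction of the class: its electronic barrier plus 0.8 kcal/mol, margin 0.3 kcal/mol: enough in at least four of five counted reactions. 23.4 kcal/mol plus 0.8 kcal/mol makes 24.2 kcal/mol; computed: 24.1 kcal/mol; the gap, 0.1 kcal/mol, lies inside the margin.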